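`COC(=O)[C:1]1=[CH:8][C@@H:4]2[C@@H](C3CC3)C[C@H:9]1[O:2][C:3]2=O`

Start with what sits on and around the reacting atoms. C1 carries the ester group and is double-bonded to C8. C9 is a bridgehead: it holds the ring oxygen O2 and is joined to C1 and to a ring methylene. C4 is the other bridgehead: it holds the carbonyl carbon C3 and is joined to C8 and to the ring carbon that bears the cyclopropyl group. The reaction as drawn is `COC(=O)[C:1]1=[CH:8][C@@H:4]2[C@@H](C3CC3)C[C@H:9]1[O:2][C:3]2=O>>COC(=O)[C:1]1=[CH:9]C[C@H](C2CC2)[CH:4]=[CH:8]1.O=[C:3]=[O:2]`. As drawn, from left to right, this step is a retro-Diels-Alder loss of carbon dioxide from the bicyclic adduct of a 2-pyrone and an alkene. C4-C3 breaks and C9-O2 breaks, and C3 leaves with O2 as carbon dioxide. On the ring side, C4-C8 and C1-C9 rise to double bonds, while C8-C1 drops to a single bond; in the departing carbon dioxide, C3-O2 rises to a double bond.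

The forecaster argued that both bridgeheads would be helped alike by the double bond between C1 and C8. It reasoned that any difference would have to come from the breaking bonds themselves. The forecaster expected the polar C9-O2 to stretch earlier because O2 could carry negative charge, and it reasoned that C4-C3 would lag. It pictured a single saddle with no intermediate and no hidden second stage. The forecaster judged that the transition state would lie roughly midway. It reasoned that the barrier would arise because two bonds would have to break before the stable diene and carbon dioxide were in hand.

Now for the numbers. Barriers are counted from the minimum at the reactant end of the path; unless something else is named they are given in electronic energy, in the gas phase, at B3LYP-D3(BJ)/def2-SVP. By bond order is meant the Wiberg bond order in the IAO basis, by charge the IAO charge. Watch C4-C3 and C9-O2 here: 3% into the stretch of the path in which the bonds change, the electronic energy at B3LYP-D3(BJ)/def2-SVP in the gas phase stands at 8.4 kcal/mol above the minimum at the reactant end of the path; C4-C3 is 1.54 Å long (bond order 0.91), C9-O2 is 1.62 Å long (0.81).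

Where does the transition state lie? The transition state lies at 52% of the stretch of the path in which the bonds change. The blind forecast that the transition state would be central holds: the two breaking bonds have made 55% of their change in bond order at the transition state, on average: by that measure (under 40% early, over 60% late) it is central; where it lies on the way, in per cent of the stretch, is another measure.

How high is it? The better-basis figure is a barrier in electronic energy above the minimum at the reactant end of the path at ωB97M-V/def2-TZVP//B3LYP-D3(BJ)/def2-SVP in the gas phase that comes to 38.3 kcal/mol. The path's own figure is a barrier in electronic energy above the minimum at the reactant end of the path at B3LYP-D3(BJ)/def2-SVP in the gas phase that comes to 32.0 kcal/mol. The blind forecast of 33.0 kcal/mol for the barrier in electronic energy above the minimum at the reactant end of the path at B3LYP-D3(BJ)/def2-SVP in the gas phase lies 1.0 kcal/mol over the calculated value and counts as a hit.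

And do the two bonds change together or one after the other? C9-O2 is half changed at 39% of the stretch of the path in which the bonds change, and C4-C3 is half changed at 58% of that stretch. C9-O2 is further along than C4-C3 at the transition state. As for the sequence, the blind forecast that C9-O2 would change before C4-C3 along the path holds: along the path C4-C3 lags behind C9-O2. The forecast that the path would run in one stage holds: the path has a single stage.

Back on C4-C3 and C9-O2, 97% into the stretch of the path in which the bonds change, the electronic energy at B3LYP-D3(BJ)/def2-SVP in the gas phase stands at 12.7 kcal/mol above the minimum at the reactant end of the path; C4-C3 is 2.37 Å long (bond order 0.09), C9-O2 is 2.46 Å long (0.03). The point at 97% of that stretch is not the path's end: its energy stands 19.3 kcal/mol above the minimum at the product end of the path. The calculation gives a reaction energy in electronic energy between the minima at the two ends of the path at B3LYP-D3(BJ)/def2-SVP in the gas phase that comes to -6.6 kcal/mol.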